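`c1ccc(-[n:2]2[n:9][n:6][c:5](-c3cccnc3)[n:7]2)cc1`

You are looking at a five-membered ring of four nitrogens and one carbon. A phenyl group sits on N2 and a pyridyl group sits on C5, while N9 and N6 carry no group at all. Here is the step as drawn: `c1ccc(-[n:2]2[n:9][n:6][c:5](-c3cccnc3)[n:7]2)cc1>>c1ccc([N-:2][N+:7]#[C:5]c2cccnc2)cc1.[N:9]#[N:6]`. The step drawn here, read from left to right, is a loss of dinitrogen from a 2,5-disubstituted tetrazole to a nitrile imine.

Which bonds have to go? C5-N6 breaks and N2-N9 breaks. N9 and N6 leave as dinitrogen, and N2, N7 and C5 stay behind as an open chain. The drawn product has a negative charge on N2 and a positive charge on N7.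

What should that cost? The forecaster reasoned that both aryl groups would conjugate with the forming dipole and lower the energy of the product and the transition state. It reasoned that the aromatic stabilisation of the ring would be given up and that two single bonds would have to break at once. The forecaster thought that the triple bond of dinitrogen would repay this only in part. The forecaster expected a barrier typical of thermal dinitrogen loss from a stable azole, lowered somewhat by the two aryl groups. It expected the reaction to be modestly uphill in electronic energy since the nitrile imine is a high-energy dipole.

So how high is the climb? For all that comes now, barriers are counted from the reactant at its lowest located minimum; unless something else is named they are given in electronic energy, in the gas phase, at ωB97M-V/def2-TZVP//B3LYP-D3(BJ)/def2-SVP. The calculation gives a 47.9 kcal/mol barrier in electronic energy above the reactant at its lowest located minimum at ωB97M-V/def2-TZVP//B3LYP-D3(BJ)/def2-SVP in the gas phase. Concerning the height, the blind forecast of 39.0 kcal/mol for the barrier in electronic energy above the reactant at its lowest located minimum at ωB97M-V/def2-TZVP//B3LYP-D3(BJ)/def2-SVP in the gas phase came out 8.9 kcal/mol too low.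

But is that the only number you could quote for this saddle point? Start with the motion of the nuclei. With zero-point energy included, you arrive at a 44.2 kcal/mol barrier in electronic energy with zero-point energy above the reactant at its lowest located minimum at ωB97M-V/def2-TZVP//B3LYP-D3(BJ)/def2-SVP in the gas phase.

The enthalpy of activation is the enthalpy difference between saddle point and reactant, which puts the zero-point energy and the thermal energy of vibration, rotation and translation on top of the electronic energy. As an enthalpy, the step costs a 44.9 kcal/mol barrier in enthalpy above the reactant at its lowest located minimum at ωB97M-V/def2-TZVP//B3LYP-D3(BJ)/def2-SVP in the gas phase.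

Free energy comes next, and harmonic vibrations give a 43.2 kcal/mol barrier in free energy (harmonic, 1 atm) above the reactant at its lowest located minimum at ωB97M-V/def2-TZVP//B3LYP-D3(BJ)/def2-SVP in the gas phase. Treat the low modes after Grimme and you have a 43.5 kcal/mol barrier in free energy (low modes after Grimme, 1 atm) above the reactant at its lowest located minimum at ωB97M-V/def2-TZVP//B3LYP-D3(BJ)/def2-SVP in the gas phase. The other standard state gives a 43.2 kcal/mol barrier in free energy (harmonic, 1 M) above the reactant at its lowest located minimum at ωB97M-V/def2-TZVP//B3LYP-D3(BJ)/def2-SVP in the gas phase and a 43.5 kcal/mol barrier in free energy (low modes after Grimme, 1 M) above the reactant at its lowest located minimum at ωB97M-V/def2-TZVP//B3LYP-D3(BJ)/def2-SVP in the gas phase.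

Now keep the geometries and change the method. On the geometries optimised at B3LYP-D3(BJ)/def2-SVP, the saddle point's and those of the minima on both sides, the barrier in electronic energy above the reactant at its lowest located minimum in the gas phase comes to 38.7 kcal/mol at B3LYP-D3(BJ)/def2-SVP, 48.6 kcal/mol at M06-2X/6-31G(d), 47.1 kcal/mol at ωB97X-D/6-311+G(d,p), 50.6 kcal/mol at ωB97X-D/def2-SVP and 47.9 kcal/mol at ωB97M-V/def2-TZVP. Step by step, going from B3LYP-D3(BJ)/def2-SVP to M06-2X/6-31G(d)//B3LYP-D3(BJ)/def2-SVP, in electronic energy in the gas phase, raises the barrier, counted from the reactant at its lowest located minimum, by 9.9 kcal/mol. Likewise, going from B3LYP-D3(BJ)/def2-SVP to ωB97X-D/6-311+G(d,p)//B3LYP-D3(BJ)/def2-SVP, in electronic energy in the gas phase, raises the barrier, counted from the reactant at its lowest located minimum, by 8.4 kcal/mol. In the same way, going from B3LYP-D3(BJ)/def2-SVP to ωB97X-D/def2-SVP//B3LYP-D3(BJ)/def2-SVP, in electronic energy in the gas phase, raises the barrier, counted from the reactant at its lowest located minimum, by 12.0 kcal/mol.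

Where does the step lead you? The path has a 22.2 kcal/mol reaction energy in electronic energy between the minima at the two ends of the path at ωB97M-V/def2-TZVP//B3LYP-D3(BJ)/def2-SVP in the gas phase. It also has an 18.7 kcal/mol reaction energy in electronic energy between the minima at the two ends of the path at B3LYP-D3(BJ)/def2-SVP in the gas phase. The step has a 24.2 kcal/mol reaction energy in electronic energy between the separate, relaxed molecules of the two sides at ωB97M-V/def2-TZVP//B3LYP-D3(BJ)/def2-SVP in the gas phase. The blind forecast of 14.0 kcal/mol for the reaction energy in electronic energy between the separate, relaxed molecules of the two sides at ωB97M-V/def2-TZVP//B3LYP-D3(BJ)/def2-SVP in the gas phase came out 10.2 kcal/mol too low.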